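`CC(=O)O/[CH:4]=[CH:1]/[CH2:9][S:6][C:3]#[N:7]`

The acetate ester group sits through its single-bonded oxygen on C4, and the sulfur S6 of the thiocyanate sits on the methylene carbon C9, in the step drawn as `CC(=O)O/[CH:4]=[CH:1]/[CH2:9][S:6][C:3]#[N:7]>>CC(=O)O[C@H:4]([CH:1]=[CH2:9])[N:7]=[C:3]=[S:6]`. The step drawn here, read from left to right, is a [3,3]-sigmatropic rearrangement of an allylic cyanate or thiocyanate to an isocyanate or isothiocyanate. The reactant is an open chain in which C4, bearing one hydrogen and the ester oxygen, is double-bonded to C1, which bears one hydrogen; this double bond is drawn trans. C1 is joined by a single bond to C9, and C9 to S6. S6 is bonded to C3, and C3 carries N7 through a triple bond. The product is an open chain as well: C4 bears the hydrogen, the ester oxygen, a vinyl group made of C1 and C9, and N7, four different substituents, and it is drawn as one enantiomer. On the product side N7-C4 is new, and S6-C9 is gone. C1-C4 drops to a single bond. C9-C1 rises to a double bond, with C9 as a terminal methylene. C3-S6 rises to a double bond, and N7-C3, a triple bond in the reactant, is a double bond in the product. C3 stands between N7 and S6 in the isothiocyanate group. Reaction energies are differences between the reactant and the product, each at its lowest located minimum; the comparison is of electronic energies in the gas phase; one set of geometries, optimised at B3LYP-D3(BJ)/def2-SVP, serves both levels. From B3LYP-D3(BJ)/def2-SVP to ωB97M-V/def2-TZVP this step's reaction energy goes from -10.1 kcal/mol to -4.0 kcal/mol: the reaction energy shifts by +6.1 kcal/mol. Among the 378 steps counted for this class, the shift has its median at +5.6 kcal/mol; +2.3 kcal/mol to +8.8 kcal/mol holds eight of ten; this step is among those counted and lies inside that span. With a further step of this class in hand, the estimate of the reaction energy at ωB97M-V/def2-TZVP is the value at B3LYP-D3(BJ)/def2-SVP plus 5.6 kcal/mol; the margin is 3.3 kcal/mol, that span's farthest reach from its median; the margin is on the shift between the two levels alone, not on how accurate either level is. This step by the rule: -10.1 kcal/mol plus 5.6 kcal/mol comes to -4.5 kcal/mol; the calculation at ωB97M-V/def2-TZVP has -4.0 kcal/mol, 0.5 kcal/mol away, inside the margin.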